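`C[C:4](=O)[O:3]/[C:6](C)=[CH:7]\[C:1](CC#N)=[O:9]`

A: O9-C4 has to form and O3-C4 has to break, so the acetyl carbon C4 passes from O3 to O9. The step as drawn is `C[C:4](=O)[O:3]/[C:6](C)=[CH:7]\[C:1](CC#N)=[O:9]>>C[C:4](=O)[O:9]/[C:1](CC#N)=[CH:7]\[C:6](C)=[O:3]`.

B: Is C4 the same atom on both sides, with the same groups on it?

A: Yes. C4 keeps its methyl group and its own carbonyl oxygen on both sides. Only its partner among the other two oxygens is exchanged.

B: And the chain between O3 and O9?

A: It runs O3, C6, C7, C1, O9. In the reactant C6 carries O3 as an ester oxygen and stands double-bonded to C7, while C1 is a ketone carbon with O9 as its carbonyl oxygen. On the other side the roles are swapped. C1-C7 rises to a double bond, C6-O3 rises to a double bond, O9-C1 drops to a single bond, and C7-C6 drops to a single bond.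

B: Which groups ride along on that chain?

A: C6 keeps its methyl group, C1 keeps its cyanomethyl group, and C7 keeps its one hydrogen.

B: Then name the step.

A: As drawn, from left to right, this step is a 1,5-shift of an acyl group between the two oxygens of an enol ester of a 1,3-dicarbonyl compound.

B: Say how you count energies and bonds.

A: Barriers are counted from the minimum at the reactant end of the path; unless something else is named they are given in electronic energy, in the gas phase, at B3LYP-D3(BJ)/def2-SVP. Also, by bond order is meant the Wiberg bond order in the IAO basis.

B: Which atoms do we watch along the path?

A: C4 with O9 and O3: at 1% of the stretch of the path in which the bonds change the electronic energy at B3LYP-D3(BJ)/def2-SVP in the gas phase is 2.2 kcal/mol above the minimum at the reactant end of the path, with O9-C4 at 2.37 Å (bond order 0.05), O3-C4 at 1.42 Å (0.89).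

B: How high is the top of the path?

A: The calculation gives a barrier of 13.0 kcal/mol in electronic energy above the minimum at the reactant end of the path at B3LYP-D3(BJ)/def2-SVP in the gas phase. Beside it stands a barrier of 14.7 kcal/mol in electronic energy above the minimum at the reactant end of the path at ωB97M-V/def2-TZVP//B3LYP-D3(BJ)/def2-SVP in the gas phase.

B: Where does the transition state lie on the path?

A: The transition state lies at 50% of the stretch of the path in which the bonds change, and judged by how far the bond changes have come, the transition state is central.

B: How many stages does the path run in?

A: The path runs in one stage.

B: Do O9-C4 and O3-C4 change together or one after the other?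

A: O9-C4 is half changed at 51% of the stretch of the path in which the bonds change, and O3-C4 is half changed at 47% of that stretch.

B: And past the top, at C4 again, what do O9 and O3 show?

A: Look at the same three atoms once more: at 74% of the stretch of the path in which the bonds change the electronic energy at B3LYP-D3(BJ)/def2-SVP in the gas phase is 7.4 kcal/mol above the minimum at the reactant end of the path, with O9-C4 at 1.48 Å (bond order 0.79), O3-C4 at 2.11 Å (0.15). Note that at 74% of that stretch the path is not yet at its end: the energy there lies 6.1 kcal/mol above the minimum at the product end of the path. The step carries a 1.3 kcal/mol reaction energy in electronic energy between the minima at the two ends of the path at B3LYP-D3(BJ)/def2-SVP in the gas phase.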